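`CC[C:2]1=[C:8](OC)[C@H:5]2CC[C@@H:7]1[C:3]2=[O:1]`

C5-C3 and C7-C3 are the two bonds that have to break in `CC[C:2]1=[C:8](OC)[C@H:5]2CC[C@@H:7]1[C:3]2=[O:1]>>CC[C:2]1=[CH:7]CC[CH:5]=[C:8]1OC.[C-:3]#[O+:1]`, and no two atoms that stood apart become joined.

The step drawn here, read from left to right, is a cheletropic loss of carbon monoxide from a cyclic ketone to a diene.

What is the reactant? It is a bicyclic ketone: a six-membered carbon ring with a one-carbon bridge across it.

What forms that bridge? The bridge is the carbonyl carbon C3, which is double-bonded to O1 and singly bonded to both C5 and C7.

What sits at the reacting atoms? C5 and C7 each carry one hydrogen, and two methylene groups link them on one side of the ring. On the other side, C5 is bonded to C8 and C7 to C2, with a double bond between C8 and C2. C8 bears the methoxy group and C2 the ethyl group.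

What stands on the product side? There are two molecules. One is carbon monoxide, drawn with a triple bond between C3 and O1, a negative formal charge on C3 and a positive one on O1. The other is a six-membered carbon ring with two double bonds.

Where do those double bonds lie? C5-C8 rises to a double bond, C2-C7 rises to a double bond, and C8-C2 drops to a single bond.

The geometries come from B3LYP-D3(BJ)/def2-SVP and stay the same at both levels; each reaction energy is taken between the separate, relaxed molecules of the two sides; the comparison is of electronic energies in the gas phase.

This step's reaction energy is 7.8 kcal/mol at B3LYP-D3(BJ)/def2-SVP and 2.3 kcal/mol at B3LYP-D3(BJ)/def2-TZVP, a shift of -5.5 kcal/mol.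

For this class (454 counted steps), the shift has its median at -6.3 kcal/mol; -6.9 kcal/mol to -5.6 kcal/mol holds eight of ten; among those counted, this step lies over that span.

On a further step of the class, the estimate of the reaction energy at B3LYP-D3(BJ)/def2-TZVP is the value at B3LYP-D3(BJ)/def2-SVP less 6.3 kcal/mol, allowing 0.7 kcal/mol (how far that span reaches from its median); it is the shift's spread that the margin measures: how near either level comes to the true value is another matter.

For this step the rule yields 7.8 kcal/mol less 6.3 kcal/mol, that is 1.5 kcal/mol; the calculation at B3LYP-D3(BJ)/def2-TZVP has 2.3 kcal/mol, 0.8 kcal/mol away, outside the margin.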